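Student: In this allyl vinyl ether, does the ether oxygen's charge change most on the way to the transition state?

Tutor: Here is the reaction as drawn: `OC[C@H:8]([O:9][CH:4]=[CH2:1])[CH:7]=[CH2:3]>>OC/[CH:8]=[CH:7]/[CH2:3][CH2:1][CH:4]=[O:9]`. The reactant is an allyl vinyl ether that carries a hydroxymethyl group on the carbon next to the ether oxygen, and the product is an open-chain aldehyde with an alkene and the same hydroxymethyl group. C1-C3 forms and O9-C8 breaks. At the transition state the reacting atoms form a ring of six atoms, a boat.

The IAO charges on the labelled atoms, at B3LYP-D3(BJ)/def2-SVP, in e, each at the reactant end of the path, at the transition state and at the product end: C1 -0.39, -0.34, -0.28; C4 0.07, 0.15, 0.28; O9 -0.34, -0.46, -0.38; C8 0.08, 0.01, -0.14; C7 -0.14, -0.17, -0.14; C3 -0.28, -0.20, -0.23.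

O9 is the ether oxygen of the drawing, placed between the vinyl group and the allylic carbon, and it is the carbonyl oxygen of the aldehyde in the product. In the calculation, the largest shift toward negative charge among the labelled atoms on the way to the transition state is O9's: 0.12 e. Of the whole shift in charge on the labelled atoms about half lies before the transition state.

Once more in the order reactant end of the path, transition state, product end, the bonds that change have these Wiberg orders (IAO basis, at B3LYP-D3(BJ)/def2-SVP): C1-C3 0.00, 0.26, 0.97; O9-C8 0.91, 0.34, 0.00; C4-O9 1.07, 1.39, 1.92; C8-C7 1.01, 1.38, 1.91; C1-C4 1.87, 1.54, 1.00; C7-C3 1.97, 1.57, 1.03.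

O9-C8 is the bond from the ether oxygen to the allylic carbon that bears the hydroxymethyl group, while C1-C3 joins the two terminal methylene ends of the vinyl and allyl groups. By the computed orders, among the bonds that form or break the one furthest along at the transition state is O9-C8, which breaks, at 63% of its change in bond order; the one least far along is C1-C3, which forms, at 27%. At O9, as at every labelled atom, two of the changing bonds end. The Wiberg orders of an atom's own changing bonds, summed at the reactant end of the path, then at the transition state, then at the product end: O9 (O9-C8 and C4-O9): 1.98, 1.73, 1.92, with its lowest value at the transition state. For the passage of this ether through its boat-shaped ring, the calculation finds a barrier of 35.2 kcal/mol in electronic energy above the reactant at its lowest located minimum at ωB97M-V/def2-TZVP//B3LYP-D3(BJ)/def2-SVP in the gas phase.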